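`C/[N:7]=[N+:4](\C)[N-:9]C(=O)C(F)(F)F.c1ccc([C:5]#[CH:2])nc1>>C[N:7]1[N:4](C)[N:9](C(=O)C(F)(F)F)[CH:2]=[C:5]1c1ccccn1`

`C/[N:7]=[N+:4](\C)[N-:9]C(=O)C(F)(F)F.COC[C:5]#[CH:2]>>COC[C:5]1=[CH:2][N:9](C(=O)C(F)(F)F)[N:4](C)[N:7]1C`

The two reactions drawn here belong to one class: read from left to right, each is a 1,3-dipolar cycloaddition of an azimine to an alkyne.

Both reactions start from one and the same azimine, a chain of three nitrogen atoms, N7, N4 and N9. N7 carries a methyl group and is drawn with a double bond to N4. N4 carries the second methyl group and the formal positive charge, while N9 carries the formal negative charge and a trifluoroacetyl group. The partner in each case is a terminal alkyne, with a hydrogen on C2 and the varied group on C5.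

The bond changes are shared as well. Two bonds form, N7-C5 and N9-C2. N7-N4 drops to a single bond and C5-C2 drops to a double bond, and neither of these two is lost outright.

The one group that differs stands on C5, one end of the new bond N7-C5, and so sits directly on a reacting atom. In the 2-pyridyl member it is a pyridine ring, joined to C5 through the ring carbon next to the ring nitrogen. In the methoxymethyl member it is a methylene carbon joined to C5 and bearing a methoxy group.

Each product is a ring of five atoms, N7, N4, N9, C2 and C5, drawn without formal charges. Every substituent stays on the atom that bore it in the reactants.

The zero of both barriers is the separated molecules; the geometries come from the gas phase for both media; every barrier below is an electronic energy at B3LYP-D3(BJ)/def2-SVP; gaps of 1.0 kcal/mol or less are left uncalled.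

The 2-pyridyl member comes to a barrier of 2.3 kcal/mol in the gas phase, the methoxymethyl member to one of 4.3 kcal/mol, a gap of 2.0 kcal/mol with the 2-pyridyl member as the lower.

For the 2-pyridyl member the barrier in a conductor-like polarizable continuum model of acetonitrile is 9.9 kcal/mol, for the methoxymethyl member it is 10.9 kcal/mol, a gap of 1.0 kcal/mol: too close to call.

With the change of medium the 2-pyridyl member's barrier moves by +7.6 kcal/mol and the methoxymethyl member's by +6.6 kcal/mol; the gap, the methoxymethyl member's barrier less the 2-pyridyl member's, goes from +2.0 kcal/mol to +1.0 kcal/mol: a move of 1.0 kcal/mol.

Over 354 counted pairs, made of 297 reactions of this class, the median size of a barrier's move is 3.7 kcal/mol, that of a gap's move 1.1 kcal/mol; 2.1 kcal/mol or less is the move of eight gaps in ten; of the 213 pairs with a called gap in the gas phase the order is the same in the conductor-like model of acetonitrile for 173, the other way round for 2 and too close to call for 38; this pair is one of those counted.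

When a further pair of the class is taken up, carry the gap over from the gas phase to the conductor-like model of acetonitrile unchanged and allow 2.1 kcal/mol, which covers eight cases of ten; a barrier by itself moves by 3.7 kcal/mol in the median, at least twice as far as a gap (1.1 kcal/mol); these numbers are on the change of medium alone, not on how true the continuum model is.

Here the gap moves by 1.0 kcal/mol, which is within the allowance of 2.1 kcal/mol; the pair's order, called in the gas phase, comes too close to call in the conductor-like model of acetonitrile.

How often such an estimate holds was counted on some computed cases of the class; for further cases it may hold less often.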